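`C[C:7](C)=[CH:10]F.Fc1c(F)c(F)c([C:4](=[O:8])[O:3][OH:1])c(F)c1F>>C[C:7]1(C)[C@@H:10](F)[O:1]1.Fc1c(F)c(F)c([C:4]([OH:8])=[O:3])c(F)c1F`

`C[C:7](C)=[CH:10]F.Clc1ccc([C:4](=[O:8])[O:3][OH:1])cc1>>C[C:7]1(C)[C@H:10](F)[O:1]1.Clc1ccc([C:4]([OH:8])=[O:3])cc1`

As drawn, from left to right, either reaction is an epoxidation of an alkene by a peracid (the Prilezhaev reaction).

The single change in the reactants is the aryl group on C4: pentafluorophenyl in the pentafluorophenyl member, 4-chlorophenyl in the 4-chlorophenyl member. In the pentafluorophenyl member, all five free ring positions carry fluorine. In the 4-chlorophenyl member, the ring has one chlorine, opposite the ring carbon bound to C4.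

The alkene is identical in both: C7 carries two methyl groups, C10 carries a fluorine and a hydrogen, and a double bond joins C7 and C10. In the peracid, C4 is the carbonyl carbon, double-bonded to O8 and single-bonded to O3. O3 is bonded to O1, and O1 holds H1.

The bond changes are the same for both members. C7-O1 and C10-O1 form, and C7-C10 drops to a single bond. O1-O3 and O1-H1 break, and H1-O8 forms. C4-O8 drops to a single bond, and O3-C4 rises to a double bond.

The varied group sits on C4, which keeps the same three neighbours throughout. It stands next to O3 and O8, and O1 lies beyond O3.

One product is an epoxide, a three-membered ring. Its ring atoms are C7, C10 and O1, with two methyl groups on C7 and fluorine on C10; C10 is drawn with opposite handedness in the two members, but the hand is arbitrary: the two drawn epoxides are mirror images, and each reaction gives both. The other product is the carboxylic acid of each aryl group, with O3 as its carbonyl oxygen and the former H1 on O8.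

Both members' barriers are counted from the separated molecules; a gap is called only where it is larger than 1.0 kcal/mol; all barriers here are electronic energies from one level, B3LYP-D3(BJ)/def2-SVP; the geometries come from the gas phase for both media.

The pentafluorophenyl member comes to a barrier of 7.3 kcal/mol in the gas phase, the 4-chlorophenyl member to one of 9.4 kcal/mol: the two lie 2.1 kcal/mol apart, and the pentafluorophenyl member has the lower barrier.

In a conductor-like polarizable continuum model of acetonitrile, the pentafluorophenyl member has a barrier of 5.1 kcal/mol and the 4-chlorophenyl member one of 6.9 kcal/mol; the gap is 1.8 kcal/mol, and the lower barrier is the pentafluorophenyl member's.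

From the gas phase to the conductor-like model of acetonitrile the pentafluorophenyl member's barrier moves by -2.2 kcal/mol and the 4-chlorophenyl member's by -2.5 kcal/mol; the gap, the 4-chlorophenyl member's barrier less the pentafluorophenyl member's, goes from +2.1 kcal/mol to +1.8 kcal/mol: a move of 0.3 kcal/mol.

Taking the counted pairs of the class together, 539 pairs of 397 reactions, 1.7 kcal/mol is the median size of a barrier's move and 0.5 kcal/mol that of a gap's; eight of ten gaps move by 1.3 kcal/mol or less; counted over the 380 pairs whose gap is called in the gas phase: the same order in the conductor-like model of acetonitrile in 320, the other order in 3, too close to call in 57; the count holds this pair too.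

For a further pair of this class, take the gap in the gas phase as the estimate of the gap in the conductor-like model of acetonitrile, usually to within 1.3 kcal/mol; the barriers themselves move at least twice as far: 1.7 kcal/mol in the median against 0.5 kcal/mol; these numbers are on the change of medium alone, not on how true the continuum model is.

This pair's gap moves by 0.3 kcal/mol, within the 1.3 kcal/mol that eight of ten keep; the order of the two holds, with the pentafluorophenyl member the lower in the gas phase as in the conductor-like model of acetonitrile.

How often such an estimate holds was counted on some computed cases of the class; for further cases it may hold less often.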